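`CCC/[CH:3]=[N+:6]1\CCC(=O)[N-:8]1.[CH2:1]=[O:7]`

The bonds to be made are C3-C1 and N8-O7, in the reaction `CCC/[CH:3]=[N+:6]1\CCC(=O)[N-:8]1.[CH2:1]=[O:7]>>CCC[C@@H:3]1[N:6]2CCC(=O)[N:8]2[O:7][CH2:1]1`. No bond is drawn as breaking outright. C3-N6 drops to a single bond, and C1-O7 drops to a single bond. In `CCC/[CH:3]=[N+:6]1\CCC(=O)[N-:8]1`, C3 carries the propyl group, N6 bears the formal positive charge and N8 the formal negative charge. In `CCC[C@H:3]1[CH2:1][O:7][N:8]2C(=O)CC[N:6]12` both nitrogens are neutral, and C3, N6, N8, O7 and C1 lie in one new ring. As drawn, from left to right, this step is a 1,3-dipolar cycloaddition of an azomethine imine to a carbonyl group. This way round is one of two ways in which these two partners could add; calculation alone does not settle which way such partners take in an experiment.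

Between these two ends lies a saddle point, and several questions are open about it. How high is it? From where is that height counted? What happens to the figure when the method or the surroundings change? And where does the step end?

Take the height. Unless something else is named, barriers are counted from the separated molecules and given in electronic energy, in the gas phase, at ωB97M-V/def2-TZVP//B3LYP-D3(BJ)/def2-SVP. The step meets a barrier that comes to 15.4 kcal/mol above the separated molecules, in electronic energy at ωB97M-V/def2-TZVP//B3LYP-D3(BJ)/def2-SVP in the gas phase.

Next comes the starting point of that count. The two partners need not be infinitely apart when the path begins, and its reactant end is a minimum of its own. From that minimum the step shows a barrier that comes to 23.3 kcal/mol above the complex of the two partners, in electronic energy at ωB97M-V/def2-TZVP//B3LYP-D3(BJ)/def2-SVP in the gas phase.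

How far apart do the two starting points lie? Counted from the complex of the two partners the barrier in electronic energy at B3LYP-D3(BJ)/def2-SVP in the gas phase is 9.4 kcal/mol higher than counted from the separated molecules. The depth of the complex is no sharp number here: in a double-zeta basis close partners borrow each other's basis functions, and that lowers both the complex and the transition state by a few kcal/mol against the separated molecules.

What happens when the geometries stay as they are and the method changes? On the geometries optimised at B3LYP-D3(BJ)/def2-SVP, the saddle point's and those of the minima on both sides, the barrier in electronic energy above the separated molecules in the gas phase comes to 11.6 kcal/mol at B3LYP-D3(BJ)/def2-SVP, 14.7 kcal/mol at ωB97X-D/6-311+G(d,p), 12.6 kcal/mol at ωB97X-D/def2-SVP and 15.4 kcal/mol at ωB97M-V/def2-TZVP. Taken as a single shift, from B3LYP-D3(BJ)/def2-SVP to ωB97X-D/6-311+G(d,p)//B3LYP-D3(BJ)/def2-SVP the barrier, counted from the separated molecules, rises by 3.1 kcal/mol; both barriers are in electronic energy in the gas phase.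

What about a surrounding solvent? Two solvents enter the calculation, each through two continuum models. Going from the gas phase to a conductor-like polarizable continuum model of acetonitrile at B3LYP-D3(BJ)/def2-SVP, in electronic energy, raises the barrier, counted from the separated molecules, by 3.3 kcal/mol. With the second model of that solvent, going from the gas phase to the SMD (solvation model based on density) continuum model of acetonitrile at B3LYP-D3(BJ)/def2-SVP, in electronic energy, raises the barrier, counted from the separated molecules, by 2.0 kcal/mol. Turning to the other solvent, going from the gas phase to a conductor-like polarizable continuum model of toluene at B3LYP-D3(BJ)/def2-SVP, in electronic energy, raises the barrier, counted from the separated molecules, by 1.8 kcal/mol. With its second model, going from the gas phase to the SMD (solvation model based on density) continuum model of toluene at B3LYP-D3(BJ)/def2-SVP, in electronic energy, moves the barrier, counted from the separated molecules, by 0.8 kcal/mol: the two values count as about the same.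

Where does the step lead? The path ends at the minimum of the ring compound `CCC[C@H]1CON2C(=O)CCN12`. The step has a reaction energy of 17.5 kcal/mol between the minima at the two ends of the path, in electronic energy at B3LYP-D3(BJ)/def2-SVP in the gas phase. The step shows a reaction energy of 11.3 kcal/mol between the minima at the two ends of the path, in electronic energy at ωB97M-V/def2-TZVP//B3LYP-D3(BJ)/def2-SVP in the gas phase.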